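`C[Se@@:9](=[O:3])[C:2](C)(C)[CH2:7]CC(=O)C(F)(F)F>>C[Se:9][OH:3].C[C:2](C)=[CH:7]CC(=O)C(F)(F)F`

`CCC(=O)C[CH2:7][C:2](C)(C)[Se@@:9](C)=[O:3]>>CCC(=O)C[CH:7]=[C:2](C)C.C[Se:9][OH:3]`

The two reactions shown share their class: either one, taken from left to right as drawn, is a selenoxide syn elimination.

The trifluoroacetyl member and the propanoyl member share one reacting core. On the left-hand side of each stands a single molecule in which Se9 carries a methyl group, O3 and C2; C2 carries two methyl groups and C7, and C7 carries H7. The right-hand side of each holds two molecules. One of them is identical in both members: Se9 with its methyl group and O3, and the former H7 now bonded to O3. The other is an alkene that contains C2 and C7 and keeps the rest of the carbon chain. H7-O3 forms and C7-C2 rises to a double bond, while H7-C7 and C2-Se9 break and Se9-O3 drops to a single bond. The one group that differs is the acyl group at the end of the chain: its carbonyl carbon bears a trifluoromethyl group in the trifluoroacetyl member and an ethyl group in the propanoyl member. On both sides of each reaction this carbonyl carbon is bonded to a methylene carbon, and that methylene carbon is bonded to C7. The changed group therefore stands on no atom whose bonds change, but on a neighbour of one.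

The structures of reactants and products were optimised once, in the gas phase, and both media use them; what is compared throughout is the electronic reaction energy at B3LYP-D3(BJ)/def2-SVP; reaction energies are ranked with their signs, the more negative being the lower, and not ranked at 1.0 kcal/mol or less apart; either member's reaction energy is a difference between the separate, relaxed molecules of the two sides: right-hand side less left-hand side. The trifluoroacetyl member has a reaction energy of 2.8 kcal/mol in the gas phase, the propanoyl member one of 3.4 kcal/mol; with a difference of 0.6 kcal/mol no lower member is named. In a conductor-like polarizable continuum model of acetonitrile the reaction energy of the trifluoroacetyl member is 4.7 kcal/mol and that of the propanoyl member 3.3 kcal/mol; the propanoyl member's reaction energy is the lower of the two, by 1.4 kcal/mol. The difference, the propanoyl member's reaction energy less the trifluoroacetyl member's, is what a formal exchange would cost or give: the propanoyl member's reaction forwards together with the trifluoroacetyl member's backwards. Putting the conductor-like model of acetonitrile in place of the gas phase shifts the trifluoroacetyl member's reaction energy by +1.9 kcal/mol and the propanoyl member's by -0.1 kcal/mol: the difference goes from +0.6 kcal/mol to -1.4 kcal/mol, a change of 2.0 kcal/mol. For 67 counted pairs from 71 reactions of the class, this change of medium shifts a reaction energy by 1.1 kcal/mol and the difference within a pair by 1.1 kcal/mol, median sizes; in eight pairs out of ten the difference changes by at most 1.7 kcal/mol; ranking is possible in the gas phase for 49 pairs: in the conductor-like model of acetonitrile the ranking comes out the same in 40, opposite in none, too close to call in 9; this pair was itself counted for the class. If a pair is a new one of this class, the difference in the gas phase serves as the estimate in the conductor-like model of acetonitrile, to within 1.7 kcal/mol eight times out of ten; of the 49 ranked pairs the ranking survives in 40; in this class one reaction energy alone shifts no more than a difference changes: 1.1 kcal/mol against 1.1 kcal/mol in the median; whether the continuum model is right in itself, these counts do not say. Carried over unchanged, this pair's difference would be off by 2.0 kcal/mol, outside the 1.7 kcal/mol allowed; the call is too close in the gas phase; in the conductor-like model of acetonitrile the lower reaction energy belongs to the propanoyl member.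

How often such an estimate holds was counted on some computed cases of the class; for further cases it may hold less often.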